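A: Start with what is drawn. In `[CH2:5]=[CH:7][CH2:2][N:6](C)[C:9](=[CH2:8])C(F)F` and `[CH2:5]=[CH:7][CH2:2][N:6](C)[C:9](=[CH2:8])c1ccccn1`, N6 bears a methyl group and an allyl chain running from C2 through C7 to C5, and it is bonded to C9, which carries the methylene end C8. The one change is the group on C9: difluoromethyl in the first, 2-pyridyl in the second.

B: Where does C9 stand relative to the reacting atoms?

A: C8-C5 forms and N6-C2 breaks. C9 is an end of neither bond, but it stands next to an atom of each, N6 and C8. C9-N6 and C7-C2 rise to double bonds, and C8-C9 and C5-C7 drop to single bonds. C8, C5, C7, C2, N6 and C9 form a ring of six atoms at the transition state, a boat.

B: What would one expect from those structures?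

A: The forecaster reasoned that the 2-pyridyl ring would spread the partial charge at C9 and C8 and conjugate with the emerging imine, but was mistaken about C8, whose charge cannot spread by resonance into a ring on the middle carbon of the N6-C9-C8 unit. It expected the difluoromethyl group to pull density away from C8 and to offer the imine carbon no pi system. The forecaster concluded that the 2-pyridyl member would have the lower barrier and guessed the size of the gap. Unless something else is named, an energy here is an electronic energy at ωB97M-V/def2-TZVP on geometries from B3LYP-D3(BJ)/def2-SVP in the gas phase, and a barrier is counted from the reactant at its lowest located minimum. On the order of the two barriers, the blind forecast that the 2-pyridyl member would have the lower barrier holds: the barrier in electronic energy above the reactant at its lowest located minimum at ωB97M-V/def2-TZVP//B3LYP-D3(BJ)/def2-SVP in the gas phase for the 2-pyridyl member, 42.2 kcal/mol, is lower than that for the difluoromethyl member, 43.4 kcal/mol. The blind forecast of 2.0 kcal/mol for the gap by which the 2-pyridyl member would lie below the other, both barriers taken in electronic energy above the reactant at its lowest located minimum at ωB97M-V/def2-TZVP//B3LYP-D3(BJ)/def2-SVP in the gas phase, came out 0.8 kcal/mol too large, which counts as a hit.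

B: And as one difference between the members?

A: In the calculation, the barrier in electronic energy above the reactant at its lowest located minimum at ωB97M-V/def2-TZVP//B3LYP-D3(BJ)/def2-SVP in the gas phase of the difluoromethyl member lies 1.2 kcal/mol above that of the 2-pyridyl member.

B: Now the transition states. How far have C8-C5 and N6-C2 come?

A: The bond orders are of Wiberg's kind, in the IAO basis and the charges are IAO charges, at B3LYP-D3(BJ)/def2-SVP. The two members are about the same in the mean share of their change in bond order that the two forming and breaking bonds have made, the charge on C8, the charge on C2 and the charge on C5, all at the transition state.

B: And inside the 2-pyridyl member?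

A: At the transition state of the 2-pyridyl member, N6-C2 and C8-C5 are about equally far along.

B: How evenly do the bonds change across the pair?

A: The synchronicity at the transition state of the difluoromethyl member, 0.85, is smaller than that at the transition state of the 2-pyridyl member, 1.00.

B: Where do the two saddle points stand on the path?

A: The transition state is central in both members.

B: What sits on N6 there?

A: The calculation has -0.24 e on N6 at the transition state of the difluoromethyl member, beside -0.22 e on N6 at the transition state of the 2-pyridyl member.

B: Where does the step end?

A: With the products relaxed, the reaction energy in electronic energy between the separate, relaxed molecules of the two sides at ωB97M-V/def2-TZVP//B3LYP-D3(BJ)/def2-SVP in the gas phase for the difluoromethyl member, -4.8 kcal/mol, is higher than that for the 2-pyridyl member, -6.6 kcal/mol.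

B: Is there a second pair of barriers to look at?

A: Yes: the barrier in electronic energy above the reactant at its lowest located minimum at B3LYP-D3(BJ)/def2-SVP in the gas phase for the 2-pyridyl member, 36.9 kcal/mol, is lower than that for the difluoromethyl member, 38.7 kcal/mol.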